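`CC(=O)OC[C@:7]1(c2ccccc2)[CH2:2][C:9](=O)[O:5]1`

Two bonds have to break here, C2-C9 and C7-O5, and you can read both off the reaction as drawn: `CC(=O)OC[C@:7]1(c2ccccc2)[CH2:2][C:9](=O)[O:5]1>>CC(=O)OC[C:7](c1ccccc1)=[CH2:2].O=[C:9]=[O:5]`. As drawn, from left to right, this step is a loss of carbon dioxide from a beta-lactone ([2+2] cycloreversion to an alkene).

What are you looking at on the left? One molecule, built around a four-membered ring. Walk round that ring and you meet C7, C2, C9 and O5, and then you are back at C7. Which atom carries what? C7 bears no hydrogen: it holds a phenyl ring and a methylene group whose oxygen belongs to an acetate ester, and it is drawn as a stereocentre. C2 is a ring methylene with two hydrogens. C9 is a carbonyl carbon, with its own oxygen outside the ring, and O5 is the ring oxygen that links C9 back to C7. The acetate ester stands outside the ring, and none of its bonds changes in this step.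

What happens to the ring? C2-C9 breaks, which parts the methylene carbon from the carbonyl carbon. C7-O5 breaks, which parts the ring oxygen from the carbon that bears the phenyl ring. The ring is gone, and you have two fragments.

What is new on the right? C2-C7 rises to a double bond, which makes C2 a terminal methylene and leaves C7 with its phenyl ring and its ester-bearing methylene group, no longer a stereocentre. O5-C9 rises to a double bond, and C9 departs as carbon dioxide, bearing O5 and the oxygen it held as a carbonyl.

Counted from the reactant at its lowest located minimum: electronic energies, gas phase, geometries from B3LYP-D3(BJ)/def2-SVP throughout. 34.8 kcal/mol at B3LYP/def2-SVP, 33.9 kcal/mol at B3LYP-D3(BJ)/def2-SVP: this step's barrier moves by -0.9 kcal/mol between the two. For that change the class's median is -0.8 kcal/mol over 166 steps computed alike; eight of ten lie between -1.3 kcal/mol and -0.5 kcal/mol; this step lies inside that span. Add the class's median to a barrier at B3LYP/def2-SVP: in eight of ten or more of these steps the sum lay within 0.5 kcal/mol of the barrier at B3LYP-D3(BJ)/def2-SVP; on a next step of the class allow for as much. For this step too the sum came within the allowance: 34.0 kcal/mol, 0.1 kcal/mol from its barrier at B3LYP-D3(BJ)/def2-SVP.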